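Look first at what is drawn. The partner common to both reactions is the nitrone `CC[N+:1](=[CH2:4])[O-:2]`: N1 carries an ethyl group, and O2 and the methylene carbon C4 are both bonded to it. The alkene partner is `C[C:9](C(F)(F)F)=[CH2:8]` in one member and `CO[C:9](C)=[CH2:8]` in the other. What stands on the alkene? C8 is a bare methylene end in both, while C9 bears a methyl group and the group we vary, trifluoromethyl or methoxy. You can follow the trifluoromethyl member atom by atom in `CC[N+:1](=[CH2:4])[O-:2].C[C:9](C(F)(F)F)=[CH2:8]>>CC[N:1]1[CH2:4][C@:9](C)(C(F)(F)F)[CH2:8][O:2]1`. Which bonds must form? C4-C9 and O2-C8 form, while C4-N1 and C9-C8 each drop to a single bond. The varied group sits on C9, an atom that takes a new bond.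

What would you guess from the structures alone? The forecaster reasoned that O2 would be nucleophilic and C4 electrophilic. The forecaster reasoned that the methoxy oxygen would push electron density onto C8 and leave C9 the electrophilic end. Both forming bonds should then join like with like, and the forecaster judged this a polarity mismatch. For the trifluoromethyl group it reasoned that inductive pull would leave C8 the electrophilic site and would let C9 pair with C4. Both forming bonds should then join unlike with unlike. The forecaster concluded that the trifluoromethyl member would have the lower barrier and guessed a size for the gap.

Unless something else is named, barriers are counted from the separated molecules and given in electronic energy, in the gas phase, at ωB97M-V/def2-TZVP//B3LYP-D3(BJ)/def2-SVP. As to the ranking of the two members, the blind forecast that the trifluoromethyl member would have the lower barrier holds: the barrier in electronic energy above the separated molecules at ωB97M-V/def2-TZVP//B3LYP-D3(BJ)/def2-SVP in the gas phase for the trifluoromethyl member, 10.6 kcal/mol, is lower than that for the methoxy member, 21.7 kcal/mol. The blind forecast of 3.0 kcal/mol for the gap by which the trifluoromethyl member would lie below the other, both barriers taken in electronic energy above the separated molecules at ωB97M-V/def2-TZVP//B3LYP-D3(BJ)/def2-SVP in the gas phase, came out 8.1 kcal/mol too small. In the calculation, with the group on C9 as the one change, the barrier in electronic energy above the separated molecules at ωB97M-V/def2-TZVP//B3LYP-D3(BJ)/def2-SVP in the gas phase of the trifluoromethyl member lies 11.1 kcal/mol below that of the methoxy member.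

What do the two transition states look like? The bond orders are of Wiberg's kind, in the IAO basis, at B3LYP-D3(BJ)/def2-SVP. Start at C9, where the group sits: how far has C4-C9 come, and how far O2-C8? The two members are about the same in the mean share of their change in bond order that the two forming bonds have made, the share of its change in bond order that C4-C9 has made, the share of its change in bond order that O2-C8 has made and the synchronicity, all at the transition state. Now take the trifluoromethyl member on its own. O2-C8 and C4-C9 are about equally far along at the transition state of the trifluoromethyl member. And where on the path do the two saddle points stand? The transition state is early in both members.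

Where does the step end? The reaction energy in electronic energy between the separate, relaxed molecules of the two sides at ωB97M-V/def2-TZVP//B3LYP-D3(BJ)/def2-SVP in the gas phase for the trifluoromethyl member, -34.4 kcal/mol, is lower than that for the methoxy member, -26.7 kcal/mol. Do you want the barriers from the geometry calculation too? The barrier in electronic energy above the separated molecules at B3LYP-D3(BJ)/def2-SVP in the gas phase for the methoxy member, 16.1 kcal/mol, is higher than that for the trifluoromethyl member, 4.9 kcal/mol.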